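Two carbon-carbon bonds have to be made in `C/[CH:3]=[CH:5]/COC/[CH:2]=[CH:6]/[CH:1]=[CH2:4]>>C[C@H:3]1[CH2:4][CH:1]=[CH:6][C@H:2]2COC[C@@H:5]21`: C4-C3 and C2-C5. No bond has to break outright; what gives way is the double-bond character of three bonds as drawn, C4-C1, C6-C2 and C3-C5. Read along the chain of the reactant, there is a methyl group on C3, the double bond C3-C5, a methylene group, the ether oxygen and another methylene group. Then comes C2, which is double-bonded to C6; C6 is joined to C1, and C1 is double-bonded to the terminal carbon C4. The four carbons C2, C6, C1 and C4 thus form a conjugated diene, and C3 and C5 form the alkene that meets it. Both units belong to one molecule, linked by the three-atom chain between C5 and C2, so this is an intramolecular Diels-Alder reaction. The ends of the diene are C2 and C4; the ends of the alkene are C3 and C5. C2-C5 forms between the two carbons that carry the chain, and it closes a five-membered ring of C2, C5, the two methylene carbons and the oxygen. C4-C3 forms between the free end of the diene and the carbon that bears the methyl group, and it closes a six-membered ring of C3, C4, C1, C6, C2 and C5. In that ring C1-C6 rises to a double bond, the one double bond left in the product, while C4-C1, C6-C2 and C3-C5 each drop to a single bond. C3, C2 and C5 become stereocentres, and the product is a bicycle whose two rings share the bond C2-C5. The transition state treated here is the trans form. How high is the climb to it?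

Energies are electronic, at B3LYP-D3(BJ)/def2-SVP; the barrier is counted from the minimum at the reactant end of the path; each number in a solvent rests on single points at the gas-phase geometries and is set against the gas phase; 0.5 kcal/mol or less counts as about the same. For this step the calculation gives a barrier of 20.4 kcal/mol in the gas phase. In acetonitrile the conductor-like model raises the barrier by 0.3 kcal/mol and SMD raises it by 0.2 kcal/mol: both count as about the same as in the gas phase. In toluene the conductor-like model raises the barrier by 0.2 kcal/mol and SMD raises it by 0.2 kcal/mol: both count as about the same as in the gas phase. In the conductor-like model the barrier comes out about the same in acetonitrile and in toluene: 0.1 kcal/mol apart. By charge is meant the IAO charge. The labelled atoms are the carbons C1 to C6 of the new carbocycle as drawn: C4-C3 and C2-C5 form at them, C1-C6 rises to a double bond, and C4-C1, C6-C2 and C3-C5 each drop to a single bond. At the transition state the labelled atoms bear about as much charge, signs aside, as at the reactant end of the path. Take 100 steps computed alike whose labelled atoms bear about as much charge, signs aside, at the transition state: acetonitrile in the conductor-like model lowers the barrier in 51 of them, leaves it about the same in 33 and raises it in 16; this step is among the 33 with about the same barrier; in SMD acetonitrile leaves this step's barrier about the same.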